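The diene `c1csc(/[CH:4]=[CH:6]/[CH:2]=[CH2:3])c1` carries a 2-thienyl ring on C4, one diene end, while C3, the other end, is a methylene end. The aldehyde `FC[CH:9]=[O:7]` carries a fluoromethyl group on C9, and C9 is double-bonded to O7. Drawn whole, the 2-thienyl member is `c1csc(/[CH:4]=[CH:6]/[CH:2]=[CH2:3])c1.FC[CH:9]=[O:7]>>FC[C@@H:9]1[CH2:3][CH:2]=[CH:6][C@@H:4](c2cccs2)[O:7]1`. The hydrogen member, `[CH2:3]=[CH:2][CH:6]=[CH2:4].FC[CH:9]=[O:7]>>FC[C@@H:9]1[CH2:3][CH:2]=[CH:6][CH2:4][O:7]1`, has the same aldehyde and a hydrogen on C4 in place of the ring. Two bonds form in each: C3-C9 and C4-O7. They close a ring of six atoms. C9-O7, C2-C3 and C4-C6 drop to single bonds, and C2-C6 rises to a double bond. The group that varies stands on C4, an atom that gains a bond.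

What should a 2-thienyl ring on that atom do to the barrier? The forecaster reasoned that C4 would take on positive charge at the transition state. It thought the 2-thienyl ring should spread that charge into its sulfur-containing ring. It expected no such help from the hydrogen. The forecaster concluded that the 2-thienyl member would have the lower barrier, and it guessed a size for the gap.

Unless the sentence names something else, read every energy as electronic energy at ωB97M-V/def2-TZVP on geometries from B3LYP-D3(BJ)/def2-SVP in the gas phase and every barrier as measured from the separated molecules. The members are compared by their exo transition states, and the endo ones are left out. The blind forecast that the 2-thienyl member would have the lower barrier holds: the barrier in electronic energy above the separated molecules at ωB97M-V/def2-TZVP//B3LYP-D3(BJ)/def2-SVP in the gas phase for the 2-thienyl member, 21.4 kcal/mol, is lower than that for the hydrogen member, 24.0 kcal/mol. On the size of the difference, the blind forecast of 3.0 kcal/mol for the gap by which the 2-thienyl member would lie below the other, both barriers taken in electronic energy above the separated molecules at ωB97M-V/def2-TZVP//B3LYP-D3(BJ)/def2-SVP in the gas phase, came out 0.4 kcal/mol too large, which counts as a hit. In the calculation, the barrier in electronic energy above the separated molecules at ωB97M-V/def2-TZVP//B3LYP-D3(BJ)/def2-SVP in the gas phase of the 2-thienyl member lies 2.6 kcal/mol below that of the hydrogen member. For comparison, the barrier in electronic energy above the separated molecules at B3LYP-D3(BJ)/def2-SVP in the gas phase for the 2-thienyl member, 16.0 kcal/mol, is lower than that for the hydrogen member, 18.1 kcal/mol.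

By bond order is meant the Wiberg bond order in the IAO basis, by charge the IAO charge, at B3LYP-D3(BJ)/def2-SVP. How long is each forming bond at the two transition states? The varied group stands on C4, and the bond to ask about is C4-O7. In the optimised structures, C4-O7 at the transition state of the 2-thienyl member, 2.25 Å, is longer than that bond at the transition state of the hydrogen member, 2.06 Å. For the other forming bond, C3-C9 at the transition state of the hydrogen member, 2.05 Å, is longer than that bond at the transition state of the 2-thienyl member, 1.91 Å. At the transition state of the 2-thienyl member, C4-O7 is less advanced than C3-C9.

Where does each transition state stand on its path? The transition state of the 2-thienyl member is early, while the transition state of the hydrogen member is central.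

Where does each step end? Each closes a ring, `FC[C@@H]1CC=C[C@@H](c2cccs2)O1` for the 2-thienyl member and `FC[C@@H]1CC=CCO1` for the hydrogen member. For the whole step, the reaction energy in electronic energy between the separate, relaxed molecules of the two sides at ωB97M-V/def2-TZVP//B3LYP-D3(BJ)/def2-SVP in the gas phase for the 2-thienyl member, -26.9 kcal/mol, is higher than that for the hydrogen member, -29.8 kcal/mol.

What charge sits on the reacting atoms at the transition state? The two members are about the same in the charge on C3 and the charge on C9, all at the transition state. On C4, the atom bearing the varied group, the charge on C4 at the transition state of the hydrogen member, -0.13 e, is more negative than that at the transition state of the 2-thienyl member, -0.02 e. At the carbonyl oxygen, the charge on O7 at the transition state of the 2-thienyl member, -0.50 e, is more negative than that at the transition state of the hydrogen member, -0.45 e.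

Does the charge on O7 at the transition state go along with the barrier here?

In this pair the lower barrier in electronic energy above the separated molecules at ωB97M-V/def2-TZVP//B3LYP-D3(BJ)/def2-SVP in the gas phase goes with the more negative charge on O7 at the transition state.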